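In `C=[N:9][CH:8]=C`, N9 bears a methylene end through a double bond and is singly bonded to C8, and C8 bears a second methylene end through another double bond. In `N/[N:7]=[CH:6]/N`, C6 and N7 are joined by a double bond, and each of the two carries an amino group. The reaction as drawn is `C=[N:9][CH:8]=C.N/[N:7]=[CH:6]/N>>C=[N:9][CH:6](N)[N:7](N)[CH:8]=C`. In `C=[CH:8][N:7](N)[CH:6](N)[N:9]=C`, C6 keeps its amino group and is bonded to N9, and N7 keeps its amino group and is bonded to C8. C6-N9 forms, N7-C8 forms, C8-N9 breaks, and C6-N7 drops to a single bond. C6, N7, C8 and N9 make up the ring of four reacting atoms at the saddle point. The saddle point and the minima on both sides were optimised at B3LYP-D3(BJ)/def2-SVP in the gas phase, and every other level is a single point on those geometries. How high is the barrier at the level of the geometry? What do the single points give for this one saddle point, and how far do their numbers differ from it?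

Energies are given in electronic energy at B3LYP-D3(BJ)/def2-SVP in the gas phase, unless something else is named, and a barrier is counted from the separated molecules. For the ring of four atoms, the calculation gives a 51.6 kcal/mol barrier in electronic energy above the separated molecules at B3LYP-D3(BJ)/def2-SVP in the gas phase. A single point on those geometries yields a 58.2 kcal/mol barrier in electronic energy above the separated molecules at B3LYP/def2-SVP//B3LYP-D3(BJ)/def2-SVP in the gas phase. The remaining single point, with another functional and another basis set, comes to a 52.2 kcal/mol barrier in electronic energy above the separated molecules at ωB97M-V/def2-TZVP//B3LYP-D3(BJ)/def2-SVP in the gas phase.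

Now the shifts against the level of the geometry, in the same order of levels. Going from B3LYP-D3(BJ)/def2-SVP to B3LYP/def2-SVP//B3LYP-D3(BJ)/def2-SVP, in electronic energy in the gas phase, raises the barrier, counted from the separated molecules, by 6.6 kcal/mol. For the remaining single point, going from B3LYP-D3(BJ)/def2-SVP to ωB97M-V/def2-TZVP//B3LYP-D3(BJ)/def2-SVP, in electronic energy in the gas phase, moves the barrier, counted from the separated molecules, by 0.6 kcal/mol, which counts as about the same.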